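How close can somebody come to this transition state and its barrier with nothing but the structures in hand?

Let us begin with what the forecaster could see, and what it could not. It had the structures, the bonds that change, the level and the medium, and it had no number of the calculation. Look at those structures together. The step as drawn is `CN=[C:4]=[N:7]C.C[C:5](=[O:9])[OH:6]>>C/N=[C:4](/[NH:7]C)[O:9][C:5](C)=[O:6]`. As drawn, from left to right, this step is an addition of a carboxylic acid to a carbodiimide over a ring of six, giving the O-acylisourea. Partner A is `CN=[C:4]=[N:7]C`, which bears C4 and N7, and partner B is `C[C:5](=[O:9])[OH:6]`, which bears H6, C5, O6 and O9.

Read the drawing atom by atom. C4 is the central carbon of partner A, with a double bond to each of its two nitrogens, and each nitrogen carries a methyl group. In partner B, H6 sits on O6, while O9 is the carbonyl oxygen on C5. In the product, the former H6 sits on N7, and O9 is bonded to both C4 and C5. So N7-H6 and C4-O9 form, and O6-H6 breaks. N7-C4 drops to a single bond, O9-C5 drops to a single bond, and C5-O6 rises to a double bond.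

Now the forecast. The forecaster pictured a concerted event in which H6 would leave O6 for N7 and O9 would bond to C4. It reasoned that a cyclic arrangement of six atoms through both oxygens of the acid would cost less than a true four-membered transfer. The forecaster argued that proton transfer to nitrogen and carbon-oxygen bond formation would reinforce one another and would hold the barrier above the complex down. The forecaster expected H6 to sit closer to O6 than to N7 because C4-O9 would still be long and N7 would not yet be fully basic. The forecaster concluded that a partly formed carbon-oxygen bond and a partly transferred proton would make the transition state central.

Now for the calculation. Unless something else is named, an energy here is an electronic energy at ωB97M-V/def2-TZVP on geometries from B3LYP-D3(BJ)/def2-SVP in the gas phase, and a barrier is counted from the complex of the two partners. The height of the step comes out as a barrier of 17.1 kcal/mol in electronic energy above the complex of the two partners at ωB97M-V/def2-TZVP//B3LYP-D3(BJ)/def2-SVP in the gas phase. The blind forecast of 20.0 kcal/mol for the barrier in electronic energy above the complex of the two partners at ωB97M-V/def2-TZVP//B3LYP-D3(BJ)/def2-SVP in the gas phase was 2.9 kcal/mol too high. The step as a whole comes with a -8.4 kcal/mol reaction energy in electronic energy between the minima at the two ends of the path at ωB97M-V/def2-TZVP//B3LYP-D3(BJ)/def2-SVP in the gas phase.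

Next, the moving proton. The optimised structures show O6-H6 measuring 1.00 Å at the reactant end of the path, then O6-H6 measuring 1.33 Å at the transition state. The forecast of 1.15 Å for O6-H6 was 0.18 Å too short. On the nitrogen side come N7-H6 measuring 1.02 Å at the product end of the path and N7-H6 measuring 1.17 Å at the transition state. The forecast of 1.35 Å for N7-H6 was 0.18 Å too long. For the third bond the calculation has C4-O9 measuring 2.09 Å and C4-O9 measuring 1.41 Å at the product end of the path.

Lengths are one measure of progress, and bond orders are another. The bond orders are of Wiberg's kind, in the IAO basis and the charges are IAO charges, at B3LYP-D3(BJ)/def2-SVP. The transition state carries an N7-H6 bond order of 0.54 at the transition state, an O6-H6 bond order of 0.32 and a C4-O9 bond order of 0.23. The atom that receives O9 shows a charge of 0.34 e on C4 at the reactant end of the path, then a charge of 0.41 e on C4 at the transition state.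

How far has each bond come? N7-H6 has made 58% of its change in bond order, and O6-H6 has made 59% of its change in bond order. C4-O9 has made 25% of its change in bond order. On average the three forming and breaking bonds stand at 47% of their change in bond order. The blind forecast that the transition state would be central holds: this is a central transition state.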